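`C/[C:4](O)=[C:8](/N)[CH:2]=O`

Hydroxyl and methyl groups sit on C4, and amino and formyl groups sit on C8, in the step `C/[C:4](O)=[C:8](/N)[CH:2]=O>>C[C@:4]1(O)[C:2](=O)[C@H:8]1N`. A class here gathers steps in which the same bonds change; in this step a carbon-carbon bond forms, a carbon-hydrogen bond forms, a carbon-hydrogen bond breaks and a carbon-carbon double bond becomes a single bond; its fellow members are steps that start from one molecule, from a public data set, recomputed here. For the class it counts which bonds change and which of them share an atom, nothing else in the molecule; no member has more than 9 non-hydrogen atoms. The reactant `C/[C:4](O)=[C:8](/N)[CH:2]=O` is an open-chain aldehyde of four carbons, with a double bond between C4 and C8. Read along the chain, the atoms run from the methyl carbon through C4 and C8 to C2, the formyl carbon, which carries the aldehyde oxygen and the hydrogen H2. Neither C4 nor C8 bears a hydrogen as drawn. Two bonds form and one breaks in this step. H2 passes from carbon to carbon: C2-H2 breaks and C8-H2 forms. C4-C2 forms, joining the formyl carbon to the carbon that bears the hydroxyl and methyl groups, and C4-C8 drops to a single bond. At the saddle point the reacting atoms form a ring of four atoms. The product `C[C@:4]1(O)[C:2](=O)[C@H:8]1N` is a cyclopropanone, with a new ring of three carbons in which C2 is the ketone carbon, C8 bears the former H2 and the amino group, and C4 bears the hydroxyl and methyl groups. Counted from the minimum at the reactant end of the path: electronic energies, gas phase, geometries from B3LYP-D3(BJ)/def2-SVP throughout. 85.3 kcal/mol at B3LYP/def2-SVP, 86.0 kcal/mol at B3LYP-D3(BJ)/def2-SVP: this step's barrier moves by +0.7 kcal/mol between the two. In its class, 53 steps computed alike, the same change comes to +0.1 kcal/mol in the median and to between -0.6 kcal/mol and +0.7 kcal/mol in eight of ten: this step lies at the upper edge of that span. In the median the class hardly moves, by +0.1 kcal/mol: what matters is the allowance; what carries over to a next step computed alike is the barrier at B3LYP/def2-SVP plus the class's median, with an allowance of 0.7 kcal/mol, as an estimate of the barrier at B3LYP-D3(BJ)/def2-SVP: it held in eight of ten or more of these steps. With nothing added this step's barrier at B3LYP/def2-SVP lies 0.7 kcal/mol from the one at B3LYP-D3(BJ)/def2-SVP; the class's median brings it to 85.4 kcal/mol, which is 0.6 kcal/mol off: within the allowance. This step belongs to the 53 steps counted.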